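`[CH2:1]=[N+:4]=[N-:2].C[C:8]#[C:3]c1cccc(C#N)c1`

Two new bonds have to be made in this step, C1-C3 and N2-C8, and the reaction as drawn is `[CH2:1]=[N+:4]=[N-:2].C[C:8]#[C:3]c1cccc(C#N)c1>>C[C:8]1=[C:3](c2cccc(C#N)c2)[CH2:1][N:4]=[N:2]1`. The step drawn here, read from left to right, is a 1,3-dipolar cycloaddition of a diazo compound to an alkyne. No bond is drawn as breaking outright: each reacting atom stays attached to its old neighbour. On the left, `[CH2:1]=[N+:4]=[N-:2]` is a chain of three heavy atoms. The methylene carbon C1 is joined to the central nitrogen N4, which carries the formal positive charge, and N4 is joined to the terminal nitrogen N2, which carries the formal negative charge. In `C[C:8]#[C:3]c1cccc(C#N)c1` the triple bond runs between C3 and C8. C3 bears a benzene ring with a cyano group on it, and C8 bears a methyl group. The carbon end of the chain goes to C3, and the nitrogen end of the chain goes to C8.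

The product is drawn with a five-membered ring. Going round it, the atoms run C1, C3, C8, N2, N4. C1-N4, drawn double on the left, drops to a single bond. C3-C8, drawn triple on the left, is drawn double in the ring. The formal charges on N4 and N2 are gone on the right, and the link between these two nitrogens is drawn double on both sides. The cyano group and the methyl group take part in no drawn change.

What the drawings leave open is the energy along the way and the state of the bonds at each point. For all of this, what follows is electronic energy at B3LYP-D3(BJ)/def2-SVP in the gas phase, with each barrier counted from the complex of the two partners, wherever nothing else is named. In the same way, by bond order is meant the Wiberg bond order in the IAO basis, by charge the IAO charge.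

Take the atoms of the two new bonds, C1 with C3 and N2 with C8: at 4% of the stretch of the path in which the bonds change, the electronic energy at B3LYP-D3(BJ)/def2-SVP in the gas phase is 13.5 kcal/mol above the complex of the two partners, with C1-C3 at 2.61 Å (bond order 0.07), N2-C8 at 2.57 Å (0.06).

Where along this stretch does the transition state lie? The transition state comes at 32% of the stretch of the path in which the bonds change. How high does that saddle point stand? In the calculation it is a 20.6 kcal/mol barrier at B3LYP-D3(BJ)/def2-SVP in the gas phase, in electronic energy, above the complex of the two partners, and beside it stands a 22.0 kcal/mol barrier at ωB97M-V/def2-TZVP//B3LYP-D3(BJ)/def2-SVP in the gas phase, in electronic energy, above the complex of the two partners. How far along is the transition state by bond order? The two forming bonds have made 27% of their change in bond order at the transition state, on average: by that measure (under 40% early, over 60% late) it is early; where it lies on the way, in per cent of the stretch, is another measure. The path has a single stage.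

The same four atoms, C1, C3, N2 and C8, are the ones to look at once more: at 99% of the stretch of the path in which the bonds change, the electronic energy at B3LYP-D3(BJ)/def2-SVP in the gas phase is 35.2 kcal/mol below the complex of the two partners, with C1-C3 at 1.53 Å (bond order 0.99), N2-C8 at 1.53 Å (1.01). From the point at 99% of that stretch the energy has 12.4 kcal/mol yet to fall to the minimum at the product end of the path. The calculation gives a -47.6 kcal/mol reaction energy at B3LYP-D3(BJ)/def2-SVP in the gas phase, in electronic energy, between the minima at the two ends of the path.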